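The diene `CO[C:2]([CH:3]=[CH2:9])=[CH2:7]` carries a methoxy group on C2, an internal carbon of its four-carbon chain. C2 is bonded to C7, a methylene end, and to C3, which bears one hydrogen and is bonded in turn to the other methylene end, C9. The alkene `N#C[C:8](C#N)=[CH2:4]` has two cyano groups on C8, and its other end, C4, is a methylene carbon with no substituent. Neither molecule has two alike ends, and two orientations of the pair are possible. On the meta path, drawn as `CO[C:2]([CH:3]=[CH2:9])=[CH2:7].N#C[C:8](C#N)=[CH2:4]>>CO[C:2]1=[CH:3][CH2:9][CH2:4][C:8](C#N)(C#N)[CH2:7]1`, C9-C4 and C7-C8 form, and the product is `COC1=CCCC(C#N)(C#N)C1`. On the para path, drawn as `CO[C:2]([CH:3]=[CH2:9])=[CH2:7].N#C[C:8](C#N)=[CH2:4]>>CO[C:2]1=[CH:3][CH2:9][C:8](C#N)(C#N)[CH2:4][CH2:7]1`, C9-C8 and C7-C4 form, and the product is `CO[C:2]1=[CH:3][CH2:9][C:8](C#N)(C#N)[CH2:4][CH2:7]1`. Each product holds a ring of six atoms, with the methoxy group still on C2 and both cyano groups still on C8. The two products differ in where C8 and C4 stand in the ring. In the meta product, C7 is the one ring atom that links C2 to C8. In the para product, two ring atoms lie between C2 and C8 on either way round: C7 and C4 on one, C3 and C9 on the other. On both paths C3-C2 rises to a double bond, while C9-C3 and C2-C7 drop to single bonds, and the double bond of the alkene drops to a single bond.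

The forecaster reasoned that the methoxy group on C2 would make C7 the nucleophilic end of the diene. It reasoned that C2 would be able to carry positive charge with the oxygen lone pair donating into it. The forecaster reasoned that the two cyano groups would make C4 the electrophilic end of the alkene, since attack at C4 would place negative charge on C8. The forecaster judged that joining C7 to C4 would be the ideal pairing, with both polar partners used to their best advantage. The forecaster argued that the meta path would bring C7 onto the less electrophilic carbon C8. It argued that charge separation on that path would be poorly supported. The forecaster expected that the para barrier would lie below the meta barrier, and it reasoned that so polarized a pair would give strong regiocontrol.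

What follows is electronic energy at ωB97M-V/def2-TZVP on geometries from B3LYP-D3(BJ)/def2-SVP in the gas phase, with each barrier counted from the separated molecules, wherever nothing else is named. On the order of the two barriers, the blind forecast that the para path would have the lower barrier holds: the barrier in electronic energy above the separated molecules at ωB97M-V/def2-TZVP//B3LYP-D3(BJ)/def2-SVP in the gas phase on the meta path, 14.6 kcal/mol, is higher than that on the para path, 10.1 kcal/mol. The blind forecast of 4.0 kcal/mol for the gap by which the para path would lie below the other, both barriers taken in electronic energy above the separated molecules at ωB97M-V/def2-TZVP//B3LYP-D3(BJ)/def2-SVP in the gas phase, came out 0.5 kcal/mol too small, which counts as a hit.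

How long are the two new bonds at each transition state, and how far have they come? By bond order is meant the Wiberg bond order in the IAO basis, at B3LYP-D3(BJ)/def2-SVP. At the meta transition state the reacting atoms form a ring of six atoms, and the optimised structure has lengths of 1.97 Å for C9-C4 and 2.66 Å for C7-C8 at the meta transition state. In this structure, C9-C4 has made 52% of its change in bond order, and C7-C8 has made 18% of its change in bond order. The para path passes through a transition state with a ring of six reacting atoms as well, and there the calculation finds lengths of 2.98 Å for C9-C8 and 2.03 Å for C7-C4 at the para transition state. In that structure, C9-C8 has made 8% of its change in bond order, and C7-C4 has made 46% of its change in bond order.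

With both saddle points in hand, the para path is favoured over the meta path, of the paths computed. The barrier in electronic energy above the separated molecules at ωB97M-V/def2-TZVP//B3LYP-D3(BJ)/def2-SVP in the gas phase of the para path lies 4.5 kcal/mol below that of the meta path.

Which of the new bonds stands out in each structure? At the meta transition state, C9-C4 is further along than C7-C8, whereas C7-C4 is further along than C9-C8 at the para transition state. Where do the two saddle points stand between the starting molecules and the products? The transition state is early in both paths. The two products come next, and the reaction energy in electronic energy between the separate, relaxed molecules of the two sides at ωB97M-V/def2-TZVP//B3LYP-D3(BJ)/def2-SVP in the gas phase on the meta path, -47.8 kcal/mol, and that on the para path, -48.6 kcal/mol, are about the same. Beside these energies stands a second pair of barriers: the barrier in electronic energy above the separated molecules at B3LYP-D3(BJ)/def2-SVP in the gas phase on the para path, 2.4 kcal/mol, is lower than that on the meta path, 6.8 kcal/mol.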